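`O=c1o[cH:2][cH:6][cH:3][c:4]1C(F)(F)F.c1coc([C:8]#[CH:7])c1>>O=C1O[C@H:2]2[CH:6]=[CH:3][C@:4]1(C(F)(F)F)[C:8](c1ccco1)=[CH:7]2`

`O=c1o[cH:2][cH:6][cH:3][c:4]1C(F)(F)F.FC(F)(F)[C:8]#[CH:7]>>O=C1O[C@@H:2]2[CH:6]=[CH:3][C@@:4]1(C(F)(F)F)[C:8](C(F)(F)F)=[CH:7]2`

Taken from left to right as drawn, each of the two reactions is a Diels-Alder reaction of a 2-pyrone with an alkyne.

One thing separates the two drawings: C8 of the alkyne carries a furan ring, joined through its carbon next to the ring oxygen, in the 2-furyl member and a trifluoromethyl group in the trifluoromethyl member. On the left-hand side of each reaction stand two separate molecules. The pyrone is the same in both members, with its own trifluoromethyl group on C4 and with C2 as the ring carbon bonded to the ring oxygen. Its partner is a terminal alkyne, with the hydrogen on C7 and the varied group on C8. On the right-hand side stands one bridged molecule. It has two new bonds, C4-C8 and C2-C7, and no bond is broken as drawn. C3-C6 rises to a double bond. C4-C3 drops to a single bond, and so does C6-C2. C8-C7, a triple bond on the left, is a double bond on the right. The ring oxygen and the carbonyl carbon form a bridge from C2 to C4. The varied group sits directly on C8 on both sides: on the left on an alkyne carbon, on the right on an alkene carbon bonded to C4 and C7. C8 is itself one of the atoms whose bonds change.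

For both members the reaction energy is taken between the separate, relaxed molecules of the two sides, right-hand side less left-hand side; structures are not part of the comparison: reactants and products are those optimised at B3LYP-D3(BJ)/def2-SVP for both levels; reaction energies are ranked with their signs, the more negative being the lower, and not ranked at 1.0 kcal/mol or less apart; what is compared throughout is the electronic reaction energy in the gas phase.

At B3LYP-D3(BJ)/def2-SVP, -35.5 kcal/mol is computed as the reaction energy of the 2-furyl member, -39.7 kcal/mol as that of the trifluoromethyl member; the two differ by 4.2 kcal/mol, with the trifluoromethyl member the lower.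

Taken at ωB97M-V/def2-TZVP, the reaction energy is -37.7 kcal/mol in the 2-furyl member's case and -40.9 kcal/mol in the trifluoromethyl member's; the two differ by 3.2 kcal/mol, with the trifluoromethyl member the lower.

The difference, the trifluoromethyl member's reaction energy less the 2-furyl member's, is what a formal exchange would cost or give: the trifluoromethyl member's reaction forwards together with the 2-furyl member's backwards.

On going from B3LYP-D3(BJ)/def2-SVP to ωB97M-V/def2-TZVP the reaction energy of the 2-furyl member shifts by -2.2 kcal/mol, the one of the trifluoromethyl member by -1.2 kcal/mol; the difference between the two changes by 1.0 kcal/mol, from -4.2 kcal/mol to -3.2 kcal/mol.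

For 550 counted pairs from 320 reactions of the class, the median shift of a reaction energy is 2.0 kcal/mol in size, the median change of a difference 0.4 kcal/mol; eight in ten differences change by 0.9 kcal/mol or less; 430 pairs can be ranked at B3LYP-D3(BJ)/def2-SVP, and at ωB97M-V/def2-TZVP the ranking is unchanged in 405, reversed in none and lost, as too close, in 25; this pair is one of the pairs counted for the class.

On a further pair from this class, no correction is applied: the difference at B3LYP-D3(BJ)/def2-SVP is taken over at ωB97M-V/def2-TZVP, and eight times out of ten that misses by 0.9 kcal/mol or less; in 405 of the 430 ranked pairs the lower member stays the same; for a single reaction energy the median shift is 2.0 kcal/mol: at least twice a difference's 0.4 kcal/mol; the counts compare one setting with the other and give no verdict on either level.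

The rule, applied to this pair, misses by 1.0 kcal/mol, outside the 0.9 kcal/mol allowed; the ranking is the same both times: the trifluoromethyl member lies lower at B3LYP-D3(BJ)/def2-SVP and at ωB97M-V/def2-TZVP.

How often such an estimate holds was counted on some computed cases of the class; for further cases it may hold less often.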